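Notes on one fork, for later. Both paths start from the same pair, `[CH:5]#[C:8]c1ccncc1` and `C[S:7][OH:6]`, and both break O6-H6. In each, the hydrogen on oxygen moves to one carbon of the triple bond, sulfur attaches to the other carbon, and oxygen stays on sulfur. The triple bond joins C5 and C8: C8 carries the pyridine ring, and C5 is the terminal carbon with a hydrogen of its own. All that separates the two paths is which carbon takes which atom.

One way is `c1cc([C:8]#[CH:5])ccn1.C[S:7][OH:6]>>C[S@:7](/[CH:5]=[CH:8]/c1ccncc1)=[O:6]`. Here C5-S7 forms and C8-H6 forms, and the product is `C[S@@](=O)/C=C/c1ccncc1`, with sulfur and the ring on neighbouring carbons. The other way is `c1cc([C:8]#[CH:5])ccn1.C[S:7][OH:6]>>C[S@:7]([C:8](c1ccncc1)=[CH2:5])=[O:6]`. Here C8-S7 forms and C5-H6 forms, and the product is `[CH2:5]=[C:8](c1ccncc1)[S@@:7](C)=[O:6]`, with sulfur and the ring on one carbon and a methylene end at C5.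

Open questions for these notes. How far has each bond come at each transition state? How high does each barrier stand? Do the products differ in energy? And where the two transition states differ, in which bonds does the difference sit?

A convention for the bond talk: bond orders are Wiberg bond orders in the IAO basis, at B3LYP-D3(BJ)/def2-SVP.

Start with sulfur on C5. C5-S7 stands at 56% of its change in bond order at the transition state of the sulfur at less substituted carbon path, and C8-H6 stands at 28% of its change in bond order. For the bond that breaks on this path, O6-H6 stands at 30% of its change in bond order.

Now sulfur on C8, with the new carbon-hydrogen bond on C5. C8-S7 stands at 44% of its change in bond order at the transition state of the sulfur at more substituted carbon path, and C5-H6 stands at 35% of its change in bond order. For the bond that breaks here, O6-H6 stands at 36% of its change in bond order.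

Now the energies. The setting, unless another is named: electronic energy, ωB97M-V/def2-TZVP//B3LYP-D3(BJ)/def2-SVP, the gas phase, with a barrier measured from the separated molecules. Set side by side, the barrier in electronic energy above the separated molecules at ωB97M-V/def2-TZVP//B3LYP-D3(BJ)/def2-SVP in the gas phase on the sulfur at more substituted carbon path, 12.1 kcal/mol, and that on the sulfur at less substituted carbon path, 13.1 kcal/mol, are about the same. Put as a gap, the barrier in electronic energy above the separated molecules at ωB97M-V/def2-TZVP//B3LYP-D3(BJ)/def2-SVP in the gas phase of the sulfur at less substituted carbon path and that of the sulfur at more substituted carbon path lie 1.0 kcal/mol apart, which counts as about the same. The sulfur at more substituted carbon path and the sulfur at less substituted carbon path lie too close to name a winner. At the product end, the reaction energy in electronic energy between the separate, relaxed molecules of the two sides at ωB97M-V/def2-TZVP//B3LYP-D3(BJ)/def2-SVP in the gas phase on the sulfur at more substituted carbon path, -31.6 kcal/mol, and that on the sulfur at less substituted carbon path, -31.5 kcal/mol, are about the same.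

Next, the two transition states side by side. Has one path covered more of its bond changes overall? The mean share of their change in bond order that the three forming and breaking bonds have made at the transition state of the sulfur at more substituted carbon path, 38%, and that at the transition state of the sulfur at less substituted carbon path, 38%, are about the same. Where on each path do they stand? The transition state is early in both paths. How evenly do the three bonds move within each transition state? The synchronicity at the transition state of the sulfur at less substituted carbon path, 0.76, is smaller than that at the transition state of the sulfur at more substituted carbon path, 0.93.

Which bonds stand apart with sulfur on C5? At the transition state of the sulfur at less substituted carbon path, C8-H6 is less advanced than C5-S7, and at the transition state of the sulfur at less substituted carbon path, C5-S7 is further along than O6-H6. The remaining pair on that path is the two bonds to H6: O6-H6 and C8-H6 are about equally far along at the transition state of the sulfur at less substituted carbon path. Same question for the two bonds to H6 with sulfur on C8: O6-H6 and C5-H6 are about equally far along at the transition state of the sulfur at more substituted carbon path. And the breaking bond across the two paths? The share of its change in bond order that O6-H6 has made at the transition state of the sulfur at less substituted carbon path, 30%, is smaller than that at the transition state of the sulfur at more substituted carbon path, 36%.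

To keep beside the barriers above: the barrier in electronic energy above the separated molecules at B3LYP-D3(BJ)/def2-SVP in the gas phase on the sulfur at more substituted carbon path, 6.1 kcal/mol, is lower than that on the sulfur at less substituted carbon path, 8.9 kcal/mol.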